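Which bonds change in this step, and how high is its barrier?

Let us begin with the groups around the reacting atoms, and keep the drawing in front of us: `COC(OC)[CH2:2][CH2:3][N+:8](C)(C)[O-:7]>>COC(OC)[CH:2]=[CH2:3].C[N:8](C)[OH:7]`. As drawn, from left to right, this step is a Cope elimination.

The reactant is one open chain. At one end stands an acetal carbon, which bears two methoxy groups and one hydrogen. That carbon is bonded to C2, a methylene carbon, and H2 is one of the two hydrogens on C2. Next along the chain comes C3, a second methylene carbon, bonded to C2 on one side and to N8 on the other. N8 bears C3, two methyl groups and O7. As drawn, N8 carries a formal positive charge and O7 a formal negative charge, and the molecule as a whole is a neutral amine oxide. O7 has no hydrogen in the reactant.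

Now read the chain from one reacting atom to the next. H2, C2, C3, N8 and O7 are linked in that sequence, and the two ends of this line, H2 and O7, share no bond in the reactant. In this step the H2-O7 bond forms and the H2-C2 bond breaks. The C3-N8 bond breaks too, and the one molecule parts into two. The C2-C3 bond rises to a double bond.

What is new stands in the products: the alkene `[CH2:3]=[CH:2]C(OC)OC`, in which C2 bears one hydrogen and the acetal carbon and C3 bears two hydrogens, and the hydroxylamine `C[N:8](C)[OH:7]`, in which N8 and O7 carry no formal charge and O7 bears the former H2.

Both barriers count from the reactant at its lowest located minimum, at B3LYP-D3(BJ)/def2-SVP in the gas phase, with geometries and harmonic frequencies of that level; in this class one molecule passes through the saddle point. Added here is the change in zero-point energy, the energy that a molecule's vibrations keep even at absolute zero. In electronic energy 18.9 kcal/mol, with zero-point energy 14.4 kcal/mol: this reaction's correction comes to -4.5 kcal/mol. Four in five of 63 counted reactions of the class show a correction from -4.8 kcal/mol to -3.5 kcal/mol, median -4.3 kcal/mol. Taking 4.3 kcal/mol off the electronic barrier of each of these reactions gave the one with zero-point energy to within 0.8 kcal/mol in at least four cases in five: the margin to keep. Here: 14.6 kcal/mol with the median correction, 14.4 kcal/mol by the calculation: 0.2 kcal/mol apart, inside the margin. B3LYP-D3(BJ)/def2-SVP puts this step's electronic barrier too low: on the same geometries ωB97M-V/def2-TZVP gives 26.5 kcal/mol.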